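`C/[CH:5]=[CH:8]/[CH:1]=[CH:4]/CO.N#C/[CH:2]=[CH:6]/Cl`

Before any height is quoted, look at the ring in which the bonds change: C5, C8, C1, C4, C2 and C6, six atoms, closed in an endo arrangement. The diene `C/[CH:5]=[CH:8]/[CH:1]=[CH:4]/CO` brings C5, C8, C1 and C4. The alkene `N#C/[CH:2]=[CH:6]/Cl` brings C2, which carries the cyano group, and C6, which carries chlorine. C5 bears a methyl group and C4 the hydroxymethyl group.

What must happen is plain from the drawing of the product `C[C@@H:5]1[CH:8]=[CH:1][C@H:4](CO)[C@H:2](C#N)[C@H:6]1Cl`. C5-C6 forms and C4-C2 forms. C8-C1 rises to a double bond. C5-C8 drops to a single bond, C1-C4 drops to a single bond, and C6-C2 drops to a single bond.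

How high does this saddle point stand? A sceptic asks back: high in what kind of energy, above what, by which method, in which medium? A number means nothing until these are fixed. Here the level is ωB97M-V/def2-TZVP//B3LYP-D3(BJ)/def2-SVP in the gas phase and the energies are given in electronic energy, unless something else is named; a barrier is counted from the separated molecules.

With that settled, the ring closure has a barrier in electronic energy above the separated molecules at ωB97M-V/def2-TZVP//B3LYP-D3(BJ)/def2-SVP in the gas phase that comes to 18.3 kcal/mol.

Is that the only answer this one geometry can give? What do other methods say when every structure is held as it is? Side by side, with the saddle point and the minima on both sides kept as optimised at B3LYP-D3(BJ)/def2-SVP, the barrier in electronic energy above the separated molecules in the gas phase comes to 11.4 kcal/mol at B3LYP-D3(BJ)/def2-SVP, 11.4 kcal/mol at B3LYP-D3(BJ)/6-31G(d), 14.7 kcal/mol at M06-2X/6-311+G(d,p) and 18.3 kcal/mol at ωB97M-V/def2-TZVP.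

What then does each change of method do, counted against the method that made the geometries? Take the change of basis set alone: going from B3LYP-D3(BJ)/def2-SVP to B3LYP-D3(BJ)/6-31G(d)//B3LYP-D3(BJ)/def2-SVP, in electronic energy in the gas phase, moves the barrier, counted from the separated molecules, by 0.0 kcal/mol, which counts as about the same. Then take the change of functional and basis set: going from B3LYP-D3(BJ)/def2-SVP to M06-2X/6-311+G(d,p)//B3LYP-D3(BJ)/def2-SVP, in electronic energy in the gas phase, raises the barrier, counted from the separated molecules, by 3.4 kcal/mol.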